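`Fc1ccc([C:2]#[N+:5][O-:3])cc1.FC(F)(F)[C:6]#[CH:8]>>Fc1ccc(-[c:2]2[n:5][o:3][c:6](C(F)(F)F)[cH:8]2)cc1`

`Fc1ccc([C:2]#[N+:5][O-:3])cc1.C1CC1[C:6]#[CH:8]>>Fc1ccc(-[c:2]2[n:5][o:3][c:6](C3CC3)[cH:8]2)cc1`

As drawn, from left to right, either reaction is a 1,3-dipolar cycloaddition of a nitrile oxide to an alkyne.

The trifluoromethyl member and the cyclopropyl member differ in one group, the substituent on C6 of the alkyne: a carbon bearing three fluorines in the trifluoromethyl member, and a three-membered carbon ring joined through one of its ring carbons in the cyclopropyl member. The other partner is the same molecule in both reactions, a nitrile oxide built on the chain C2-N5-O3. N5 carries a formal positive charge and O3 a formal negative charge. C2 is triply bonded to N5 and carries a benzene ring with a fluorine in the para position. The alkyne is terminal: C6 and C8 are joined by a triple bond, and C8 carries a hydrogen. In both reactions two bonds form, C2-C8 and O3-C6, and no bond breaks outright in the drawing. The C2-N5 and C8-C6 bonds, triple in the reactants, remain as bonds of the new ring. The varied group therefore stands directly on an atom that gains a bond, C6, and its neighbour C8 is the atom that bonds to C2. Each product is an isoxazole, a five-membered ring of C2, N5, O3, C6 and C8. The fluorinated benzene ring remains on C2, C8 keeps its hydrogen, and C6, bonded to O3, bears the varied group.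

Every barrier below is computed at B3LYP-D3(BJ)/def2-SVP in the gas phase; the two barriers have the same kind of zero: the separated molecules; the geometries come from B3LYP-D3(BJ)/def2-SVP for both kinds of energy, the harmonic frequencies from the same level; at 1.0 kcal/mol or less a gap counts as too close to call; zero-point-corrected means that the zero-point energy of the harmonic vibrations is added to the electronic energy.

In electronic energy the calculation gives 9.0 kcal/mol for the trifluoromethyl member and 10.6 kcal/mol for the cyclopropyl member; the gap is 1.6 kcal/mol, and the lower barrier is the trifluoromethyl member's.

In the zero-point-corrected energy, the trifluoromethyl member has a barrier of 9.4 kcal/mol and the cyclopropyl member one of 10.9 kcal/mol; the trifluoromethyl member's is the lower by 1.5 kcal/mol.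

The change from electronic energy to the zero-point-corrected energy moves the trifluoromethyl member's barrier by +0.4 kcal/mol and the cyclopropyl member's by +0.3 kcal/mol; taken as the cyclopropyl member's barrier less the trifluoromethyl member's, the gap is +1.6 kcal/mol in electronic energy and +1.5 kcal/mol in the zero-point-corrected energy, a move of 0.1 kcal/mol.

With 101 pairs of 82 reactions of this class counted, 0.6 kcal/mol is the median size of a barrier's move and 0.2 kcal/mol that of a gap's; eight of ten gaps move by 0.4 kcal/mol or less; the order that is called in electronic energy, in 51 pairs, stands in the zero-point-corrected energy in 49, is turned round in none and is too close to call in 2; this pair is one of those counted.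

With a further pair of the class in view, take the gap in electronic energy as the estimate of the gap in the zero-point-corrected energy, usually to within 0.4 kcal/mol; a barrier by itself moves by 0.6 kcal/mol in the median, at least twice as far as a gap (0.2 kcal/mol); these numbers leave aside how near the harmonic treatment comes to the truth.

Here the gap moves by 0.1 kcal/mol, which is within the allowance of 0.4 kcal/mol; the order of the two holds, with the trifluoromethyl member the lower in electronic energy as in the zero-point-corrected energy.

How often such an estimate holds was counted on some computed cases of the class; for further cases it may hold less often.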